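In the reaction `[C-:4]#[O+:1].C=C[C:5](=O)[N:9](N)O>>C=C[C:5](=O)[C:4](=[O:1])[N:9](N)O`, C5-C4 forms, N9-C4 forms, N9-C5 breaks and C4-O1 drops to a double bond. This step is classed by the bonds that change in it: a carbon-carbon bond forms, a carbon-nitrogen bond forms, a carbon-nitrogen bond breaks and a carbon-oxygen triple bond becomes a double bond; the other members are steps that start from two molecules, taken from a public data set and computed anew, that share this pattern. For the class it counts which bonds change and which of them share an atom, nothing else in the molecules; no member has more than 10 non-hydrogen atoms. One reactant is carbon monoxide, with a triple bond between C4 and O1, a formal negative charge on C4 and a formal positive charge on O1. C4 carries no other atom. The partner is an amide. Its carbonyl carbon, C5, bears a vinyl group and a doubly bonded oxygen atom, and its single bond to N9 is the amide bond. N9 has three single bonds, to C5, to an amino group and to a hydroxyl group, and carries no hydrogen atom. At the saddle point C4, C5 and N9 form a three-membered ring, and O1 lies outside it. New in the product is a pair of directly bonded carbonyl carbons: C4 bears O1, C5 and N9, C4 and O1 carry no formal charge, C5 bears C4 in the place of N9, and N9 bears C4 beside its amino and hydroxyl groups. Both barriers count from the separated molecules, at B3LYP-D3(BJ)/def2-SVP, with geometries and harmonic frequencies of that level, as ideal gases at 298.15 K and 1 atm each; in this class two molecules meet at the saddle point. From electronic to Gibbs free energy a barrier adds three changes: zero-point energy, thermal enthalpy, and entropy times minus the temperature. For this step the calculation gives 50.2 kcal/mol in electronic energy and 60.7 kcal/mol in free energy: its correction is +10.5 kcal/mol. By itself the entropy term is +11.1 kcal/mol: two molecules that moved freely are one unit at the saddle point, and that motion is now vibration. Over 66 counted steps of the class: a median correction of +10.5 kcal/mol, +9.5 kcal/mol to +11.4 kcal/mol for four in five; this step's correction lies inside that range. A margin of 1.0 kcal/mol around the electronic barrier plus 10.5 kcal/mol took in at least four in five of these steps: keep it for a further step. On this step the rule predicts 60.7 kcal/mol, the calculation finds 60.7 kcal/mol, 0.0 kcal/mol away, inside the margin.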